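`[H]/N=[CH:1]\[CH:5](O)/[C:7](C)=[N:9]\[H]`

Two bonds carry this rearrangement as drawn: N9-C1 forms and C5-C1 breaks. In the reactant `[H]/N=[CH:1]\[CH:5](O)/[C:7](C)=[N:9]\[H]`, the imine carbon C1 is attached to C5, the carbon that bears the hydroxyl group. C5 in turn is attached to C7, which bears a methyl group and is doubly bonded to N9. In the product `[H]/N=[CH:1]\[NH:9]/[C:7](C)=[CH:5]/O` the same C1 is attached to N9. The whole change reads `[H]/N=[CH:1]\[CH:5](O)/[C:7](C)=[N:9]\[H]>>[H]/N=[CH:1]\[NH:9]/[C:7](C)=[CH:5]/O`. The formimidoyl unit built on C1 thus moves from carbon to nitrogen across the C5, C7, N9 chain, and the four reacting atoms C1, C5, C7 and N9 form a ring of four atoms in the transition state. Two further bonds of that ring adjust in the drawn structures: C7-C5 rises to a double bond, and N9-C7 drops to a single bond, so that the product is an enol carrying an amidine-type nitrogen.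

The drawings leave several matters open. How high does the energy go along such a four-membered route? Where in the course of the bond changes does the top lie? Does C1 leave C5 and reach N9 in one motion, or does one of the two events come first?

Some conventions are needed to follow the path. For the energies, the level is B3LYP-D3(BJ)/def2-SVP in the gas phase and the energies are given in electronic energy, unless something else is named; a barrier is counted from the minimum at the reactant end of the path. For the bonds, by bond order is meant the Wiberg bond order in the IAO basis.

The place to start is the reactant end of the stretch, and what there is to look at is the distance of C1 from its two partners, the carbon that it is attached to and the nitrogen that it is to reach. The calculation gives that 1% into the stretch of the path in which the bonds change, the electronic energy at B3LYP-D3(BJ)/def2-SVP in the gas phase stands at 26.0 kcal/mol above the minimum at the reactant end of the path; N9-C1 is 2.66 Å long (bond order 0.03), C5-C1 is 1.64 Å long (0.87).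

Next, attention goes to the region of the summit, where the migrating carbon stands between C5 and N9 and the two contacts can be set side by side. According to the calculation, 51% into that stretch the energy stands at 71.1 kcal/mol; N9-C1 is 1.99 Å long (bond order 0.37), C5-C1 is 2.25 Å long (0.19).

The position of the top itself is a separate question, and the calculation places it precisely: the transition state comes at 48% of the stretch of the path in which the bonds change. A description of the whole course also comes from the calculation, in which the path has a single stage.

What remains of the energy question is the height. The calculation gives a 71.3 kcal/mol barrier in electronic energy above the minimum at the reactant end of the path at B3LYP-D3(BJ)/def2-SVP in the gas phase. A single-point treatment on the same geometries gives a 76.2 kcal/mol barrier in electronic energy above the minimum at the reactant end of the path at ωB97M-V/def2-TZVP//B3LYP-D3(BJ)/def2-SVP in the gas phase. These two values are what has been established for this case; nothing is shown on rates or on competing routes open to the same reactant.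

Finally, there is the sequence of the two bond events at C1. The calculation follows each of them through the whole stretch, and by that analysis along the path C5-C1 changes before N9-C1.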